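`CCO[C:1]1=[CH:6][CH:5]=[CH:9][C:2](C)(C)[S:3]1>>CCO[C:1](/[CH:6]=[CH:5]\[CH:9]=[C:2](C)C)=[S:3]`

`COC(=O)[C:1]1=[CH:6][CH:5]=[CH:9][C:2](C)(C)[S:3]1>>COC(=O)[C:1](/[CH:6]=[CH:5]\[CH:9]=[C:2](C)C)=[S:3]`

The two reactions drawn here belong to one class: read from left to right, each is a six-electron ring opening of a 2H-thiopyran, in which the bond from sulfur to the saturated ring carbon breaks, to an open-chain thiocarbonyl compound with a cis middle double bond.

What stays the same in the ethoxy member and the methoxycarbonyl member is the ring and everything that happens to it. Each starts from a six-membered ring of one sulfur and five carbons. Going round it, the atoms are S3, C1, C6, C5, C9 and C2. C2 is the saturated ring carbon, and it carries two methyl groups. The drawing has its ring double bonds at C6-C1 and C9-C5.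

One bond breaks, S3-C2, and no new bond forms between atoms, so the ring opens. The bonding then shifts along the chain: S3-C1 rises to a double bond, C6-C1 drops to a single bond, C5-C6 rises to a double bond, C9-C5 drops to a single bond, and C2-C9 rises to a double bond.

The one group that is changed sits on C1. It is an ethoxy group, bound through oxygen, in the ethoxy member, and an ester group, bound through its carbonyl carbon, in the methoxycarbonyl member. C1 keeps its neighbours and is bonded to S3, so the group stands on an atom next to the bond that breaks. Each product is an open chain with the thiocarbonyl carbon C1, still bearing the changed group, at one end and C2, with its two methyl groups, at the other.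

Which barrier is the lower is said only for gaps over 1.0 kcal/mol; the numbers compared are electronic energies in the gas phase; the energies at both levels rest on the geometries optimised at B3LYP-D3(BJ)/def2-SVP; a barrier means, for both members, the height above the reactant at its lowest located minimum.

At M06-2X/def2-TZVP the calculation gives 24.4 kcal/mol for the ethoxy member and 32.7 kcal/mol for the methoxycarbonyl member: the two lie 8.3 kcal/mol apart, and the ethoxy member has the lower barrier.

The ethoxy member's barrier stands at 25.4 kcal/mol and the methoxycarbonyl member's at 34.2 kcal/mol at ωB97M-V/def2-TZVP; the ethoxy member's is the lower by 8.8 kcal/mol.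

The ethoxy member's barrier moves by +1.0 kcal/mol from M06-2X/def2-TZVP to ωB97M-V/def2-TZVP, the methoxycarbonyl member's by +1.5 kcal/mol; the gap between the two, counted as the methoxycarbonyl member's barrier less the ethoxy member's, changes from +8.3 kcal/mol to +8.8 kcal/mol, by 0.5 kcal/mol.

Among 263 counted pairs that 242 reactions of the class form, the sizes of the moves have these medians: 1.2 kcal/mol for a barrier, 0.2 kcal/mol for a gap; for eight of ten gaps the move is 0.4 kcal/mol or less; the order that is called at M06-2X/def2-TZVP, in 154 pairs, stands at ωB97M-V/def2-TZVP in 148, is turned round in none and is too close to call in 6; this pair is one of those counted.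

For a further pair of this class, the estimate of the gap at ωB97M-V/def2-TZVP is the gap at M06-2X/def2-TZVP, to within 0.4 kcal/mol in eight cases of ten; against a gap's 0.2 kcal/mol, a barrier's own median move is 1.2 kcal/mol: twice as much or more; how true either level is lies outside these numbers.

For this pair the gap's move is 0.5 kcal/mol: beyond the 0.4 kcal/mol of eight in ten; the pair's order holds: the ethoxy member has the lower barrier at M06-2X/def2-TZVP and at ωB97M-V/def2-TZVP.

How often such an estimate holds was counted on some computed cases of the class; for further cases it may hold less often.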